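At the reactant end of the path stand an amine borane and a ketone, and the whole step as drawn is `[BH3-:3][NH3+:5].C[C:6](Cc1ccccn1)=[O:8]>>[BH2:3][NH2:5].C[C@H:6](Cc1ccccn1)[OH:8]`.

The step drawn here, read from left to right, is a transfer of two hydrogens from an amine borane to a carbonyl group.

Read the left side atom by atom. In `[BH3-:3][NH3+:5]` boron B3 and nitrogen N5 are joined by a single bond. B3 bears three hydrogens and a formal negative charge, and N5 bears three hydrogens and a formal positive charge. One hydrogen on each atom is named here after that atom: H3 on B3 and H5 on N5. In `C[C:6](=[O:8])Cc1ccccn1` carbon C6 is double-bonded to oxygen O8 and also carries a methyl group and a methylene group. That methylene group is attached to a pyridine ring, a ring of six atoms with one nitrogen among them.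

Which bonds must change? On the right the former H3 sits on C6 and the former H5 sits on O8, so H3-C6 and H5-O8 are new bonds, while B3-H3 and H5-N5 are lost. C6-O8 drops to a single bond. Each named hydrogen changes partner: H3 goes from boron to carbon, and H5 goes from nitrogen to oxygen. Two bonds form and two break, and the ketone has become the alcohol `C[C@@H](O)Cc1ccccn1`, beside `BN`. The drawing settles this much. Where does the transition state lie, how high is it, and do the bonds change together or one after the other?

Where do the two hydrogens stand near the start of the stretch in which the bonds change? The level is B3LYP-D3(BJ)/def2-SVP in the gas phase and the energies are given in electronic energy, unless something else is named; a barrier is counted from the complex of the two partners. The charges are IAO charges and the bond orders are of Wiberg's kind, in the IAO basis. There are four contacts to watch: the two that join the molecules, at O8 and at C6, and the two that tie the hydrogens to nitrogen and boron. At 1% of the stretch of the path in which the bonds change the electronic energy at B3LYP-D3(BJ)/def2-SVP in the gas phase is 10.6 kcal/mol above the complex of the two partners, with H5-O8 at 1.65 Å (bond order 0.11), H3-C6 at 2.00 Å (0.06), H5-N5 at 1.04 Å (0.79), B3-H3 at 1.22 Å (0.90).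

Where does the transition state lie, and how high is it? The transition state comes at 35% of the stretch of the path in which the bonds change, and judged by how far the bond changes have come, the transition state is early. At the top of the climb the eye goes back to H5 between N5 and O8, and to H3 between B3 and C6. At 35% of the stretch of the path in which the bonds change the electronic energy at B3LYP-D3(BJ)/def2-SVP in the gas phase is 16.6 kcal/mol above the complex of the two partners, with H5-O8 at 1.33 Å (bond order 0.32), H3-C6 at 1.41 Å (0.40), H5-N5 at 1.17 Å (0.58), B3-H3 at 1.35 Å (0.53). For the height of this point the calculation gives a barrier in electronic energy above the complex of the two partners at B3LYP-D3(BJ)/def2-SVP in the gas phase that comes to 16.6 kcal/mol, and beside it stands a barrier in electronic energy above the complex of the two partners at ωB97M-V/def2-TZVP//B3LYP-D3(BJ)/def2-SVP in the gas phase that comes to 18.8 kcal/mol.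

Do the bonds change together or one after the other? Along the path the bonds change in one stage, and along the path H5-O8 and H5-N5 change together. For the two bonds at H5, H5-O8 reaches half of its change at 41% of the stretch of the path in which the bonds change, and H5-N5 reaches half of its change at 41% of that stretch. At the transition state, H5-O8 and H5-N5 are about equally far along. For the two bonds at H3, B3-H3 reaches half of its change at 37% of the stretch of the path in which the bonds change, and H3-C6 reaches half of its change at 38% of that stretch. B3-H3 and H3-C6 are about equally far along at the transition state.

What do the four contacts show at the close of the stretch? Look once more at the former H5 on O8 and the former H3 on C6, and at the distances back to N5 and B3. At 100% of the stretch of the path in which the bonds change the electronic energy at B3LYP-D3(BJ)/def2-SVP in the gas phase is 3.7 kcal/mol below the complex of the two partners, with H5-O8 at 0.97 Å (bond order 0.81), H3-C6 at 1.11 Å (0.87), H5-N5 at 1.97 Å (0.07), B3-H3 at 1.91 Å (0.07). At 100% of that stretch the path is not yet at its end: the energy there lies 3.6 kcal/mol above the minimum at the product end of the path. The calculation gives a reaction energy in electronic energy between the minima at the two ends of the path at B3LYP-D3(BJ)/def2-SVP in the gas phase that comes to -7.3 kcal/mol.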